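`F[C:3][Cl:6].COC[SiH:9](C)C`

Question: how high is the barrier of the step below at each level of theory applied to it, and how far apart do those values lie?

The carbon C3 bears a fluorine and a chlorine and no hydrogen, and the silicon Si9 bears H9, two methyl groups and a methoxymethyl group: `F[C:3][Cl:6].COC[SiH:9](C)C>>COC[Si:9](C)(C)[C@H:3](F)[Cl:6]`. In the product, C3 carries Si9, the former H9, the fluorine and the chlorine. The new bonds are C3-Si9 and C3-H9, and Si9-H9 breaks. The step drawn here, read from left to right, is an insertion of a singlet carbene into the Si-H bond of a hydrosilane.

The saddle point and the minima on both sides were optimised at B3LYP-D3(BJ)/def2-SVP in gas phase, and each further level is a single point on those structures. How high does the saddle point stand above the separated molecules, and what does the reaction energy come to at each level? What follows is electronic energy at B3LYP-D3(BJ)/def2-SVP in the gas phase, with each barrier counted from the separated molecules, wherever nothing else is named. The optimised structures give a 3.0 kcal/mol barrier at B3LYP-D3(BJ)/def2-SVP in the gas phase, in electronic energy, above the separated molecules. For the whole step there is a -75.2 kcal/mol reaction energy at B3LYP-D3(BJ)/def2-SVP in the gas phase, in electronic energy, between the separate, relaxed molecules of the two sides.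

Take B3LYP/6-31G(d) next. Here the saddle point carries a 9.2 kcal/mol barrier at B3LYP/6-31G(d)//B3LYP-D3(BJ)/def2-SVP in the gas phase, in electronic energy, above the separated molecules. The step comes with a -68.5 kcal/mol reaction energy at B3LYP/6-31G(d)//B3LYP-D3(BJ)/def2-SVP in the gas phase, in electronic energy, between the separate, relaxed molecules of the two sides. In electronic energy in the gas phase, the change from B3LYP-D3(BJ)/def2-SVP to B3LYP/6-31G(d)//B3LYP-D3(BJ)/def2-SVP raises the barrier, counted from the separated molecules, by 6.2 kcal/mol.

Staying with that basis set, the next level is M06-2X/6-31G(d). The calculation finds a 3.7 kcal/mol barrier at M06-2X/6-31G(d)//B3LYP-D3(BJ)/def2-SVP in the gas phase, in electronic energy, above the separated molecules. Alongside it stands a -76.3 kcal/mol reaction energy at M06-2X/6-31G(d)//B3LYP-D3(BJ)/def2-SVP in the gas phase, in electronic energy, between the separate, relaxed molecules of the two sides. In electronic energy in the gas phase, the change from B3LYP-D3(BJ)/def2-SVP to M06-2X/6-31G(d)//B3LYP-D3(BJ)/def2-SVP moves the barrier, counted from the separated molecules, by 0.7 kcal/mol: the two values count as about the same.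

Two levels remain, both on the basis set of the optimisation. The first of them, ωB97X-D/def2-SVP, yields a 5.5 kcal/mol barrier at ωB97X-D/def2-SVP//B3LYP-D3(BJ)/def2-SVP in the gas phase, in electronic energy, above the separated molecules. The step there has a -76.4 kcal/mol reaction energy at ωB97X-D/def2-SVP//B3LYP-D3(BJ)/def2-SVP in the gas phase, in electronic energy, between the separate, relaxed molecules of the two sides. In electronic energy in the gas phase, the change from B3LYP-D3(BJ)/def2-SVP to ωB97X-D/def2-SVP//B3LYP-D3(BJ)/def2-SVP raises the barrier, counted from the separated molecules, by 2.5 kcal/mol.

The last is PBE0-D3(BJ)/def2-SVP, and for the whole step it gives a -79.7 kcal/mol reaction energy at PBE0-D3(BJ)/def2-SVP//B3LYP-D3(BJ)/def2-SVP in the gas phase, in electronic energy, between the separate, relaxed molecules of the two sides. In electronic energy in the gas phase, the change from B3LYP-D3(BJ)/def2-SVP to PBE0-D3(BJ)/def2-SVP//B3LYP-D3(BJ)/def2-SVP lowers the barrier, counted from the separated molecules, by 2.7 kcal/mol. The saddle point now carries a 0.3 kcal/mol barrier at PBE0-D3(BJ)/def2-SVP//B3LYP-D3(BJ)/def2-SVP in the gas phase, in electronic energy, above the separated molecules. The same saddle point also has a 4.4 kcal/mol barrier at PBE0-D3(BJ)/def2-SVP//B3LYP-D3(BJ)/def2-SVP in the gas phase, in electronic energy, above the complex of the two partners. Keep basis-set superposition in mind: with a double-zeta basis, partners that sit close use each other's basis functions, so the complex and the saddle point both come out a few kcal/mol too low relative to the separated molecules.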